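Read the groups around the reacting atoms in `c1ccccc1C[N:3]1C(C)N(Cc2ccccc2)CC1.C[CH2:5][Br:9]>>C[C@@H]1N(Cc2ccccc2)CC[N@+:3]1(Cc1ccccc1)[CH2:5]C.[Br-:9]`. The substrate holds a five-membered ring with two nitrogens, and each nitrogen carries a benzyl group. The ring carbon between those two nitrogens bears a methyl group. N3 is one of the two nitrogens, with three carbon neighbours and no hydrogen: the benzyl carbon, the methyl-bearing ring carbon and a ring methylene carbon. In the bromoethane, C5 is a methylene carbon with a methyl group and Br9 on it.

Comparing the two sides, N3-C5 forms and C5-Br9 breaks. In the product, N3 has four carbon neighbours and a formal positive charge, and Br9 stands alone as bromide. The step is an SN2 attack on an alkyl halide by a tertiary amine.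

How high is the barrier of this step? Can one number say it, when the kind of energy and the zero can each differ?

Throughout, gas-phase electronic energy is meant, counted from the separate molecules, unless said otherwise. A neural network potential named OrbMol v2 supplied both energies and geometries. The step has a barrier that comes to 24.7 kcal/mol above the separated molecules, in electronic energy. The path started from a single starting conformer.

What happens to this number in another kind of energy? The kind on offer here uses the treatment of low modes after Grimme: the entropy of each vibration lies between that of a harmonic oscillator and that of a free rotor, the softer the vibration the closer to the rotor, while zero-point energy and enthalpy stay harmonic. The same saddle point has a barrier that comes to 39.7 kcal/mol above the separated molecules, in free energy (Grimme's treatment of low modes, 1 atm and 298 K). Set side by side, on the scale of free energy, the barrier counted from the isolated molecules lies 15.0 kcal/mol higher than in electronic energy.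

From where is the barrier counted? Two partners give two possible zeros. The second count yields a barrier that comes to 29.1 kcal/mol above the complex of both partners, in electronic energy. Between the two zeros, the electronic barrier is 4.4 kcal/mol higher from the complex of the two partners than from the separated molecules. The last number for this one saddle point is a barrier that comes to 31.5 kcal/mol above the complex of both partners, in free energy. The potential mimics ωB97M-V in def2-TZVPD.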